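Look at the two reactants as drawn before anything else. The first is `O=[C:2](CCO)[O:5][CH3:8]`, the second `CCN[C:2](=O)[O:5][CH3:8]`. In both you find a methyl ester unit: C2 is a carbonyl carbon, O5 is bonded to C2 and to C8, and C8 is the methyl carbon that bears H8. What changes between reactant and product? C2-H8 forms, C8-H8 breaks, and the bond between C2 and O5 breaks. The products are formaldehyde and a formyl compound, as in `O=[C:2](CCO)[O:5][CH3:8]>>[O:5]=[CH2:8].O=[CH:2]CCO`. The reacting atoms H8, C2, O5 and C8 form a ring of four atoms at the transition state.

Where does the one difference sit? On C2, an atom that takes part in two of the changing bonds. In the 2-hydroxyethyl member C2 carries a carbon chain with a hydroxyl group at its far carbon. In the ethylamino member C2 carries a nitrogen atom directly.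

What would you say from the structures alone? The forecaster reasoned that H8 should arrive at C2 with hydride-like character, so that the barrier would depend on how willingly C2 accepts electron density. The forecaster thought the remote hydroxyl group would matter hardly at all. It reasoned that the nitrogen lone pair would donate into the carbonyl group, and that C2 would then accept H8 less readily. The forecaster argued also that the nitrogen-bearing reactant should give up part of its extra stabilisation as the bond from C2 to O5 stretches. It expected the 2-hydroxyethyl member to have the lower barrier, by a gap of several units.

A word on conventions: what follows is electronic energy at ωB97X-D3/def2-TZVP in the gas phase wherever nothing else is named, with each barrier counted from the reactant as the data set optimised it. The energies at ωB97X-D3/def2-TZVP are those of the data set of Grambow, Pattanaik and Green; the set checked for each saddle point that the motion of the imaginary mode fits the bonds that change and reports no path followed down from any of them; bond orders, charges and any energy named at B3LYP-D3(BJ)/def2-SVP are ours, on the data set's geometries. Which member, then: the blind forecast that the 2-hydroxyethyl member would have the lower barrier holds: the barrier in electronic energy at ωB97X-D3/def2-TZVP in the gas phase (above the reactant as the data set optimised it) for the ethylamino member, 94.5 kcal/mol, is higher than that for the 2-hydroxyethyl member, 83.2 kcal/mol. Stated as a difference, the barrier in electronic energy at ωB97X-D3/def2-TZVP in the gas phase (above the reactant as the data set optimised it) of the 2-hydroxyethyl member lies 11.3 kcal/mol below that of the ethylamino member. As for its size, the blind forecast of 4.0 kcal/mol for the gap by which the 2-hydroxyethyl member would lie below the other, both barriers taken in electronic energy at ωB97X-D3/def2-TZVP in the gas phase (above the reactant as the data set optimised it), came out 7.3 kcal/mol too small.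

Now set the two saddle points side by side, bond by bond. The varied group sits on C2. Ask about the bond from C2 to O5: C2-O5 at the transition state of the ethylamino member, 1.94 Å, is longer than O5-C2 at the transition state of the 2-hydroxyethyl member, 1.88 Å. Next the new bond at C2: C2-H8 at the transition state of the ethylamino member, 1.40 Å, is longer than that bond at the transition state of the 2-hydroxyethyl member, 1.34 Å. Within each member you can compare the two bonds to H8: C2-H8 at the transition state of the 2-hydroxyethyl member, 1.34 Å, is shorter than C8-H8, 1.39 Å, while C2-H8 at the transition state of the ethylamino member, 1.40 Å, is longer than C8-H8, 1.30 Å.

How far have the bonds come? Here bond orders are Wiberg bond orders in the IAO basis, at B3LYP-D3(BJ)/def2-SVP on the data set's geometries. In the calculation, the mean share of their change in bond order that the three forming and breaking bonds have made at the transition state of the 2-hydroxyethyl member, 59%, is larger than that at the transition state of the ethylamino member, 52%. Within the members, at the transition state of the 2-hydroxyethyl member, C2-H8 is less advanced than O5-C2, and C2-O5 is further along than C2-H8 at the transition state of the ethylamino member. On how evenly the bonds change, the synchronicity at the transition state of the ethylamino member, 0.82, is smaller than that at the transition state of the 2-hydroxyethyl member, 0.91. Across the pair, the transition state is central in both members. On the product side, the reaction energy in electronic energy at ωB97X-D3/def2-TZVP in the gas phase (between the two sides as the data set optimised them) for the ethylamino member, 26.2 kcal/mol, is lower than that for the 2-hydroxyethyl member, 33.0 kcal/mol.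

One bond remains, the one that hands over H8: C8-H8 at the transition state of the ethylamino member, 1.30 Å, is shorter than that bond at the transition state of the 2-hydroxyethyl member, 1.39 Å. Does that distance go along with the barrier here?

In this pair the lower barrier in electronic energy at ωB97X-D3/def2-TZVP in the gas phase goes with the longer C8-H8 distance at the transition state.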